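In the reactant of `C[N+:7](C)([C@@H:2](c1ccccc1Cl)[CH:1]=[CH2:8])[O-:3]>>C[N:7](C)[O:3][CH2:8]/[CH:1]=[CH:2]/c1ccccc1Cl`, N7 carries two methyl groups and O3, with a formal positive charge on N7 and a formal negative charge on O3. The fourth group on N7 is C2, a stereocentre as drawn, which bears one hydrogen, an ortho-chlorophenyl group and a vinyl group whose inner carbon is C1 and whose terminal methylene carbon is C8. The step drawn here, read from left to right, is a [2,3]-Meisenheimer rearrangement of an allylic amine oxide. The atoms O3, N7, C2, C1 and C8 make up a chain of five atoms, and its two ends are joined in the product. C8-O3 forms. C2-N7 breaks. C8-C1 drops to a single bond, and C1-C2 rises to a double bond. In the product, O3 links a neutral N7 to the methylene carbon C8, and neither atom carries a formal charge. C2 is now an alkene carbon bearing one hydrogen and the ortho-chlorophenyl group, and the new double bond is drawn trans. A solvent model enters by single points alone, on the geometries optimised in the gas phase; one level serves throughout, B3LYP-D3(BJ)/def2-SVP, and the energies are electronic; the zero of every barrier is the reactant at its lowest located minimum. The barrier of this step is 7.0 kcal/mol in the gas phase, 7.9 kcal/mol in a conductor-like polarizable continuum model of toluene: a change of +0.9 kcal/mol. Across the 45 steps counted in this class, the shifts centre on a median of +2.4 kcal/mol, with eight of ten inside +1.0 kcal/mol to +3.2 kcal/mol; this step, itself counted, lies below that span. As for a further step of this class, its barrier in the gas phase plus 2.4 kcal/mol stands for the one in the conductor-like model of toluene, the margin being 1.4 kcal/mol (so far does the span reach from its median); the margin tells how well the one medium's barrier can stand in for the other's, nothing on the continuum model's accuracy; with 1.4 kcal/mol of margin on 2.4 kcal/mol, eight cases of ten share the sign of the shift, while its size runs from +1.0 kcal/mol to +3.2 kcal/mol. Carried out on this step, the rule gives 7.0 kcal/mol plus 2.4 kcal/mol, that is 9.4 kcal/mol, beside 7.9 kcal/mol computed in the conductor-like model of toluene, and that leaves 1.5 kcal/mol, outside the margin; with nothing added the gap would be 0.9 kcal/mol: on this step the rule does worse than leaving the barrier as it is. This step's gas-phase barrier is better taken from ωB97M-V/def2-TZVP, which on the same geometries gives 15.9 kcal/mol.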